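What could the forecaster see? The structures, the bonds that change, the level, the medium and the question. What stayed hidden from it? Every number of the calculation. I start where it started, with the drawing.

Here is the step: `CC(=O)[N-:7]/[N+:2](C)=[N:4]/C.c1ccc([C:8]#[CH:1])nc1>>CC(=O)[N:7]1[N:2](C)[N:4](C)[C:8](c2ccccn2)=[CH:1]1`.

The step drawn here, read from left to right, is a 1,3-dipolar cycloaddition of an azimine to an alkyne.

Partner A is `C/[N:4]=[N+:2](\C)[N-:7]C(C)=O`, which bears N2, N4 and N7, and partner B is `[CH:1]#[C:8]c1ccccn1`, which bears C1 and C8.

I go through the atoms one at a time. N7 bears the acetyl group and a formal negative charge. N2 bears a methyl group and a formal positive charge. N4 bears a methyl group. C1 is the terminal alkyne carbon, with its hydrogen. C8 bears the pyridine ring. N4-C8 and N7-C1 are the two new bonds, and they close a ring of five atoms: N7, N2, N4, C8 and C1. C8-C1 goes from triple to double as drawn. N4-N2 drops to a single bond.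

Now the forecaster's line of thought. The forecaster reasoned that the dipole would gain little from delocalization, which is probably mistaken, as an N-acyl azimine is stabilized by resonance across its three nitrogens and the carbonyl. It thought the negative charge on N7 was only partly shared with the acetyl carbonyl. It expected a reactive dipole and a barrier counted from the complex of the two partners. It reasoned that the pyridine ring on C8 would lower the empty orbital of the alkyne. It argued that C1 should then carry the larger coefficient. The forecaster pictured the nucleophilic N7 reaching for the terminal C1. N4 was thought to approach the less inviting, substituted C8. It expected N7-C1 to be clearly shorter than N4-C8 at the transition state. The forecaster judged the step strongly exothermic. It concluded that the transition state should come early. It expected both forming bonds to be still long there.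

Now the calculation. I take the shape of the path. The path runs in one stage. The saddle point carries a single imaginary frequency of 348i cm-1.

I take the distances next, one bond at a time. The optimised structure has an N4-C8 distance of 2.31 Å at the transition state. The forecast of 2.35 Å for N4-C8 was 0.04 Å too long, which counts as a hit. The second forming bond comes in as an N7-C1 distance of 2.03 Å. The forecast of 2.15 Å for N7-C1 was 0.12 Å too long, which counts as a hit. The path ends with an N4-C8 distance of 1.43 Å at the product end of the path and an N7-C1 distance of 1.40 Å.

Distances alone leave me short, so I turn to the bonds themselves. The bond orders are of Wiberg's kind, in the IAO basis and the charges are IAO charges, at B3LYP-D3(BJ)/def2-SVP. The two new bonds appear as N4-C8 with a bond order of 0.26 at the transition state and N7-C1 with a bond order of 0.39. The old framework shows N4-N2 with a bond order of 1.41, N2-N7 with a bond order of 1.20 and C8-C1 with a bond order of 2.42.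

How far has the change gone? N4-C8 stands at 25% of its change in bond order, and N7-C1 stands at 35% of its change in bond order. On average the two forming bonds stand at 30% of their change in bond order. The calculation assigns the pair a synchronicity of 0.83 at the transition state. The blind forecast that the transition state would be early holds: the transition state is early.

What does the motion over the saddle look like? N4-C8 makes up 36% of the stretching of the two forming bonds in the imaginary mode, and N7-C1 makes up 64% of the stretching of the two forming bonds in the imaginary mode.

I move on to the charges, each atom beside its own start. The acetyl-bearing end shows N7 with a charge of -0.40 e at the reactant end of the path and N7 with a charge of -0.26 e at the transition state. The methyl-bearing end shows N4 with a charge of -0.19 e at the reactant end of the path and N4 with a charge of -0.17 e at the transition state. On the substituted alkyne carbon I find C8 with a charge of -0.05 e at the reactant end of the path and C8 with a charge of -0.05 e at the transition state. Its terminal neighbour has C1 with a charge of -0.17 e at the reactant end of the path and C1 with a charge of -0.17 e at the transition state.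

The orbitals are next. Partner A brings the HOMO of partner A at -6.1 eV at B3LYP-D3(BJ)/def2-SVP and the LUMO of partner A at -1.8 eV at B3LYP-D3(BJ)/def2-SVP. Partner B brings the HOMO of partner B at -6.9 eV at B3LYP-D3(BJ)/def2-SVP and the LUMO of partner B at -1.5 eV at B3LYP-D3(BJ)/def2-SVP. The gap from the HOMO of partner A to the LUMO of partner B at B3LYP-D3(BJ)/def2-SVP, 4.7 eV, is smaller than the gap from the HOMO of partner B to the LUMO of partner A at B3LYP-D3(BJ)/def2-SVP, 5.1 eV.

That leaves the energies. Unless something else is named, an energy here is an electronic energy at ωB97M-V/def2-TZVP on geometries from B3LYP-D3(BJ)/def2-SVP in the gas phase, and a barrier is counted from the complex of the two partners. The whole step comes to a -56.2 kcal/mol reaction energy in electronic energy between the minima at the two ends of the path at ωB97M-V/def2-TZVP//B3LYP-D3(BJ)/def2-SVP in the gas phase.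

What does it cost to reach the saddle point? The electronic distortion energy of partner A at B3LYP-D3(BJ)/def2-SVP in the gas phase, 10.0 kcal/mol, and that of partner B, 9.5 kcal/mol, are about the same. Against that cost stands an electronic interaction energy of -17.3 kcal/mol between the two distorted partners at the transition state at B3LYP-D3(BJ)/def2-SVP in the gas phase.

I take the barriers in turn. From the far-apart partners, the calculation has a 2.1 kcal/mol barrier in electronic energy above the separated molecules at B3LYP-D3(BJ)/def2-SVP in the gas phase.

The number I came for is a 16.5 kcal/mol barrier in electronic energy above the complex of the two partners at ωB97M-V/def2-TZVP//B3LYP-D3(BJ)/def2-SVP in the gas phase. The blind forecast of 16.0 kcal/mol for the barrier in electronic energy above the complex of the two partners at ωB97M-V/def2-TZVP//B3LYP-D3(BJ)/def2-SVP in the gas phase was 0.5 kcal/mol too low, which counts as a hit.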